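Look at the reacting atoms in this step: `C[c:7]1[n:10][n:1][cH:5][n:2][n:11]1.CC(=O)N(C)[C:3](C)=[CH2:6]>>CC(=O)N(C)[C@:3]1(C)[C@@:7]2(C)[N:10]=[N:1][C@H:5]([N:2]=[N:11]2)[CH2:6]1`. What sits on each of them? In the six-membered ring with its four nitrogens, C7 carries a methyl group and C5 carries a hydrogen. On the other molecule, C6 is the terminal methylene end of the double bond, and C3 carries a methyl group and an amide nitrogen, which itself bears a methyl group and an acetyl group. The new bonds are C7-C3 and C5-C6; the C3-C6 double bond and the ring's C-N bonds end as single bonds, and N10-N1 and N11-N2 gain double-bond character in the bridged product. As drawn, from left to right, this step is a Diels-Alder reaction of an azine with an alkene.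

What might one expect from that alone? The forecaster reasoned that the amide nitrogen would push electron density onto C6, and that C5 would be the more electrophilic ring carbon. It expected C5-C6 to lead, and it expected C7-C3 to come late between two carbons that each carry a methyl group. That uneven approach should raise the barrier somewhat, and the acetyl group should temper the donation from the nitrogen. And where should the step end? The forecaster reasoned that two new sigma bonds should outweigh the loss of two pi bonds and of the ring's delocalization. It expected the cage with its two adjacent quaternary carbons to claw back part of that gain, and it concluded that the adduct should still lie below the separated molecules.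

Now the calculation, with one convention first: barriers are counted from the separated molecules; unless something else is named they are given in electronic energy, in the gas phase, at ωB97M-V/def2-TZVP//B3LYP-D3(BJ)/def2-SVP. How high is the climb? The calculation finds a barrier of 18.0 kcal/mol in electronic energy above the separated molecules at ωB97M-V/def2-TZVP//B3LYP-D3(BJ)/def2-SVP in the gas phase. The blind forecast of 17.0 kcal/mol for the barrier in electronic energy above the separated molecules at ωB97M-V/def2-TZVP//B3LYP-D3(BJ)/def2-SVP in the gas phase was 1.0 kcal/mol too low, which counts as a hit.

That is the bare electronic energy; what comes on top of it? Zero-point energy is the vibrational energy a molecule keeps even in its lowest state. Include it and you have a barrier of 20.5 kcal/mol in electronic energy with zero-point energy above the separated molecules at ωB97M-V/def2-TZVP//B3LYP-D3(BJ)/def2-SVP in the gas phase. Enthalpy comes next, with a barrier of 19.3 kcal/mol in enthalpy above the separated molecules at ωB97M-V/def2-TZVP//B3LYP-D3(BJ)/def2-SVP in the gas phase. Free energy then gives a barrier of 35.9 kcal/mol in free energy (harmonic, 1 atm) above the separated molecules at ωB97M-V/def2-TZVP//B3LYP-D3(BJ)/def2-SVP in the gas phase. Treat the low modes after Grimme and you read a barrier of 35.8 kcal/mol in free energy (low modes after Grimme, 1 atm) above the separated molecules at ωB97M-V/def2-TZVP//B3LYP-D3(BJ)/def2-SVP in the gas phase. Change the standard state in the harmonic treatment and you arrive at a barrier of 34.1 kcal/mol in free energy (harmonic, 1 M) above the separated molecules at ωB97M-V/def2-TZVP//B3LYP-D3(BJ)/def2-SVP in the gas phase. With the Grimme low modes in that same standard state, the figure is a barrier of 33.9 kcal/mol in free energy (low modes after Grimme, 1 M) above the separated molecules at ωB97M-V/def2-TZVP//B3LYP-D3(BJ)/def2-SVP in the gas phase.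

Where does the step lead? The path has a reaction energy of 0.6 kcal/mol in electronic energy between the minima at the two ends of the path at B3LYP-D3(BJ)/def2-SVP in the gas phase. The same path has a reaction energy of -6.5 kcal/mol in electronic energy between the minima at the two ends of the path at ωB97M-V/def2-TZVP//B3LYP-D3(BJ)/def2-SVP in the gas phase. The step has a reaction energy of -16.8 kcal/mol in electronic energy between the separate, relaxed molecules of the two sides at ωB97M-V/def2-TZVP//B3LYP-D3(BJ)/def2-SVP in the gas phase. The blind forecast of -22.0 kcal/mol for the reaction energy in electronic energy between the separate, relaxed molecules of the two sides at ωB97M-V/def2-TZVP//B3LYP-D3(BJ)/def2-SVP in the gas phase was 5.2 kcal/mol too low.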